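Notes on `COc1ccc([CH:9]=[N+:6]=[N-:2])cc1.C[C:1]#[CH:8]>>COc1ccc([C@H:9]2[N:6]=[N:2][CH:8]=[C:1]2C)cc1`: the new bonds to make are C9-C1 and N2-C8. The step drawn here, read from left to right, is a 1,3-dipolar cycloaddition of a diazo compound to an alkyne. On the left stand para-methoxyphenyl diazomethane and propyne. In the diazo compound, C9 carries one hydrogen and the aryl ring and is doubly bonded to N6, with N6 drawn positive and the terminal N2 drawn negative. In propyne, the triple bond joins C1, which bears the methyl group, to C8, which bears a hydrogen. C9, the carbon end of the diazo unit, bonds to the methyl-bearing C1, and the terminal N2 bonds to the hydrogen-bearing C8. No bond is lost outright: C9-N6 drops to a single bond, and C1-C8, triple in propyne, is double in the product. The product is a neutral ring of five atoms, C9, N6, N2, C8 and C1, with the formal charges on N6 and N2 gone and the two nitrogens adjacent. C9 is now a ring carbon with four different substituents, namely hydrogen, the aryl ring, N6 and C1, and the drawing gives it one defined configuration. By reaction energy is meant the difference between the separate, relaxed molecules of the two sides; the geometries come from B3LYP-D3(BJ)/def2-SVP and stay the same at both levels; the energies are electronic, in the gas phase. At M06-2X/def2-TZVP this step's reaction energy is -47.4 kcal/mol; at ωB97M-V/def2-TZVP it is -53.3 kcal/mol: a shift of -5.9 kcal/mol. Among the 479 steps counted for this class, the shift has a median of -5.3 kcal/mol, eight of ten from -6.2 kcal/mol to -4.4 kcal/mol; among those counted, this step lies inside that span. For a further step of this class, take 5.3 kcal/mol off the value at M06-2X/def2-TZVP, and the result estimates its reaction energy at ωB97M-V/def2-TZVP, give or take 0.9 kcal/mol, as far as that span reaches from the median; the margin tells how well the one level can stand in for the other in this class, not how accurate either is. On this step: -47.4 kcal/mol less 5.3 kcal/mol gives -52.7 kcal/mol; the calculation at ωB97M-V/def2-TZVP has -53.3 kcal/mol, a gap of 0.6 kcal/mol, inside the margin.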